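At the reactant end of the path, before any bond has started to change, there are two separate molecules: `COC(=O)[c:9]1c(=O)o[cH:5][cH:2][cH:1]1` and `C/[CH:3]=[CH:7]/Br`. The whole change as drawn is `COC(=O)[c:9]1c(=O)o[cH:5][cH:2][cH:1]1.C/[CH:3]=[CH:7]/Br>>COC(=O)[C@:9]12C(=O)O[C@H:5]([CH:2]=[CH:1]1)[C@@H:3](C)[C@@H:7]2Br`. As drawn, from left to right, this step is a Diels-Alder reaction of a 2-pyrone with an alkene.

What does the ring partner consist of? Its ring holds six atoms, five carbons and one oxygen. Going round from C9, the ring passes the carbonyl carbon, the ring oxygen, C5, C2 and C1, and then returns to C9. Written with localised bonds, it has one double bond at C9-C1 and another at C2-C5.

What stands on the ring atoms that react? C9 carries the methyl ester group and is bonded to the ring carbonyl carbon, so it holds no hydrogen. C5 carries one hydrogen and is bonded to the ring oxygen. Between these two ends lie C1 and C2, each with one hydrogen.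

And the alkene? Its two carbons, C3 and C7, are joined by a double bond. C3 carries a methyl group and one hydrogen. C7 carries a bromine atom and one hydrogen.

Which new bonds appear? Two bonds form: C9-C7 and C5-C3. The ring carbon with the ester group is thus joined to the carbon with the bromine, and the ring carbon with the oxygen is joined to the carbon with the methyl group.

What becomes of the double bonds? Nothing is drawn as breaking: every atom of both molecules stays in the product. C9-C1 drops to a single bond. C2-C5 drops to a single bond. C7-C3 drops to a single bond. C1-C2 rises to a double bond.

What does the product look like? C9 and C5 are now bridgeheads, linked by three bridges: the carbonyl carbon with the ring oxygen, then C1 with C2, then C7 with C3. C9 has four carbon neighbours: the ester carbon, the ring carbonyl carbon, C1 and C7. C5 keeps its hydrogen and its oxygen and is bonded to C2 and C3. The bromine on C7 stands one bond away from the ester-bearing C9, and the methyl group on C3 stands one bond away from C5. The product is drawn with a defined stereocentre at each of C9, C5, C3 and C7.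

Counted from the complex of the two partners, the energies are electronic, at B3LYP-D3(BJ)/def2-SVP in the gas phase; how far a bond has come is measured by the share made of its change in Wiberg bond order from end to end of the path. The barrier comes to 25.9 kcal/mol, the reaction energy to -16.7 kcal/mol. At the saddle point C9-C7 measures 2.32 Å (bond order 0.33) and C5-C3 measures 2.08 Å (bond order 0.46).

41%: so far, on the mean, the two forming bonds have come at the saddle point; over 181 steps of the class, computed alike, the median is 40%, and the middle eight tenths run from 37% to 43%: this step lies inside that span. Up to a reaction energy of -14.4 kcal/mol, their median, these steps make up the more downhill half, with saddle points at a median of 40%; the other half at 41%: within a point of each other: in this class the two halves do not part; this step is of the more downhill half. Beside two other classes computed alike, from the most downhill on, each with its median reaction energy and the median of how far the bonds have come at its saddle points: an intramolecular Diels-Alder reaction, 342 steps: -36.4 kcal/mol, 35%; this step's class, 181 steps: -14.4 kcal/mol, 40%; a sulfoxide syn elimination, 70 steps: +1.4 kcal/mol, 50%. Within 3 points of the median of this step's class: there lie eight of ten or more of its steps, and so much a next step of the class has to allow for. On the same geometries the more reliable ωB97M-V/def2-TZVP gives this step a reaction energy of -24.6 kcal/mol. At ωB97M-V/def2-TZVP the median reaction energy for this step's class would be about -21 kcal/mol in place of -14.4 kcal/mol. At ωB97M-V/def2-TZVP the median reaction energy for the sulfoxide syn elimination would be about +10 kcal/mol in place of +1.4 kcal/mol.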